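A: In `C/[N:4]=[C:1](\c1ccccc1Cl)[O:2][c:7]1ccccc1>>C[N:4]([C:1](c1ccccc1Cl)=[O:2])[c:7]1ccccc1`, which bonds have to change, and how far along its path does the saddle point of this step lie?

B: One bond has to be made and one broken: C7-N4 forms and C7-O2 breaks. The step drawn here, read from left to right, is a Chapman rearrangement. Let us read the two structures atom by atom, starting on the left of the arrow, where the molecule is an imidate. C1 is double-bonded to N4, single-bonded to O2, and it carries an aryl ring. N4 bears a methyl group in addition to its double bond to C1. O2 links C1 to C7, and C7 is a carbon of a phenyl ring. On the right of the arrow the molecule is a tertiary amide. N4 now bears three groups: the methyl group, the phenyl ring through C7, and the acyl carbon C1. O2 has parted from the ring and stands as a terminal oxygen on C1.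

Two further bonds change their order. O2-C1 rises to a double bond, and C1-N4 drops to a single bond. C1 stays joined to both O2 and N4 from one end of the step to the other. What moves is the phenyl ring: C7 exchanges O2 for N4 as its partner. The four atoms C7, O2, C1 and N4 are the reacting atoms, and hydrogen stands on none of them.

Now the groups at those atoms, as drawn. The aryl ring on C1 is a phenyl ring with a chlorine atom on the ring carbon next to the one bonded to C1, and the other ring carbon in that position bears hydrogen. The ring that contains C7 has no substituent apart from its link at C7, and both ring carbons next to C7 bear hydrogen. The methyl group stands on N4 and the chlorophenyl ring stands on C1 on both sides of the arrow.

Counted from the minimum at the reactant end of the path, the energies are electronic, at B3LYP-D3(BJ)/def2-SVP in the gas phase; how far a bond has come is measured by the share made of its change in Wiberg bond order from end to end of the path. 40.9 kcal/mol is the barrier, -18.8 kcal/mol the reaction energy. The saddle point has C7-N4 at 1.83 Å (bond order 0.51) and C7-O2 at 1.70 Å (bond order 0.57). On the mean the two forming and breaking bonds have come 46% of their way at the saddle point; the 111 steps of its class computed alike show a median of 46%, eight of ten between 45% and 47%: this step lies at that median. Cut in two at their median reaction energy, -18.7 kcal/mol, these steps stand so: the more downhill half has its saddle points at a median of 46%, the other half at 46%: within a point of each other: in this class the two halves do not part; this step is of the more downhill half. The 116 classes computed alike, cut in three by their median reaction energies: in the most downhill third (-107.7 kcal/mol to -31.9 kcal/mol) the classes' saddle points lie at a median of 27%, in the middle third at 40%, in the third at the uphill end (-6.0 kcal/mol to +37.8 kcal/mol) at 51%; this step's class, at -18.7 kcal/mol, is of the middle third; for related steps textbooks know this direction, the more downhill the earlier the saddle point, as the Hammond postulate. On a next step of this step's class allow for one point to either side of the class's median: eight of ten or more of its steps lie within that.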